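Notes on one step, with the groups at the reacting atoms read off the drawing: `[H]/N=[CH:6]\[CH:7](N)[N:8](C)[C:2](=O)O>>C/[N:8]=[CH:7]/N.[H]/N=[CH:6]\[C:2](=O)O`. A carbon-carbon bond forms, a carbon-carbon bond breaks, a carbon-nitrogen bond breaks and a carbon-nitrogen single bond becomes a double bond: this step and the other members of its class, steps that start from one molecule, taken from two public data sets and computed anew, share this pattern of bonds. Membership goes by the changing bonds and by which of them share an atom, not by what else the molecule bears; the largest member has 10 non-hydrogen atoms.

Start at C6: an imine carbon with one hydrogen, double-bonded to a nitrogen that carries a hydrogen of its own and single-bonded to C7. Next door, C7 is a saturated carbon with one hydrogen and an amino group, and it is joined to N8. N8 has three carbon neighbours: C7, a methyl group and C2. C2 is the carbon of an acid group, with a carbonyl oxygen and a hydroxyl group on it. The reactant is a carbamic acid, then, and its acid carbon C2 and the imine carbon C6 are linked through N8 and C7. The reacting atoms are C2, C6, C7 and N8, and at the saddle point they form a ring of four atoms. C2-C6 forms, C7-C6 breaks, N8-C2 breaks, and C7-N8 rises to a double bond. Two molecules result. One is an amidine: C7 now bears a double bond to N8, and N8 has lost its acid group. In the other, the new bond puts the acid carbon C2 directly on the imine carbon C6.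

On geometries from B3LYP-D3(BJ)/def2-SVP throughout: electronic energies in the gas phase, with barriers from the minimum at the reactant end of the path. Between M06-2X/def2-TZVP and ωB97M-V/def2-TZVP this step's barrier moves by -0.5 kcal/mol: from 82.2 kcal/mol to 81.7 kcal/mol. Among the 162 steps of its class computed alike the median move is -0.3 kcal/mol; between -1.4 kcal/mol and +1.0 kcal/mol lie eight of ten: this step lies inside that span. The class's median move is small, -0.3 kcal/mol, so it is the allowance that counts; the barrier at ωB97M-V/def2-TZVP of a next step computed alike is estimated by its barrier at M06-2X/def2-TZVP with the class's median added, give or take 1.3 kcal/mol: in the class itself that held for eight of ten or more of the steps. With nothing added this step's barriers at M06-2X/def2-TZVP and at ωB97M-V/def2-TZVP lie 0.5 kcal/mol apart; the class's median added gives a sum of 81.9 kcal/mol, 0.2 kcal/mol away: within the allowance. This step is one of the 162 steps counted.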